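`CC(C)O[C:5](=[CH2:1])[CH2:7][N:2]=[N+:9]=[N-:8]`

Two bonds are at stake in this case, N8-C1 and N2-C7, and the step that joins them is drawn as `CC(C)O[C:5](=[CH2:1])[CH2:7][N:2]=[N+:9]=[N-:8]>>CC(C)O[C:5]([CH2:1][N:8]=[N+:9]=[N-:2])=[CH2:7]`. N8-C1 forms and N2-C7 breaks. As drawn, from left to right, this step is a [3,3]-sigmatropic shift of an allylic azide (Winstein rearrangement). The molecules on the two sides of this step are the same, though atoms have changed places: the step is degenerate.

The structures show what has to move. In the reactant the azide group is attached through N2 to C7, while C5, which carries the isopropoxy group, is double-bonded to C1. In the product the azide group is attached through N8 to C1, and the double bond runs between C5 and C7. C5-C1 drops to a single bond, and C7-C5 rises to a double bond.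

How high is the saddle point on the way across? And what becomes of the answer when the kind of energy, the level of theory or the surroundings are changed, with the saddle point itself left as it is? One saddle point can be quoted as several numbers, so each must be named with care.

To fix a reference, unless something else is named, an energy here is an electronic energy at ωB97M-V/def2-TZVP on geometries from B3LYP-D3(BJ)/def2-SVP in the gas phase and a barrier is counted from the reactant at its lowest located minimum. The calculation places this step at a barrier that comes to 30.4 kcal/mol above the reactant at its lowest located minimum, in electronic energy at ωB97M-V/def2-TZVP//B3LYP-D3(BJ)/def2-SVP in the gas phase.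

Now the kind of energy changes, one term at a time. With the zero-point term included, the same saddle point stands at a barrier that comes to 29.0 kcal/mol above the reactant at its lowest located minimum, in electronic energy with zero-point energy at ωB97M-V/def2-TZVP//B3LYP-D3(BJ)/def2-SVP in the gas phase. The enthalpy of activation is the difference in heat content between the saddle point and the reactant, with vibrational and thermal contributions counted for both. For that quantity the computed value is a barrier that comes to 28.6 kcal/mol above the reactant at its lowest located minimum, in enthalpy at ωB97M-V/def2-TZVP//B3LYP-D3(BJ)/def2-SVP in the gas phase. Free energy comes next, as a barrier that comes to 30.2 kcal/mol above the reactant at its lowest located minimum, in free energy (harmonic, 1 atm) at ωB97M-V/def2-TZVP//B3LYP-D3(BJ)/def2-SVP in the gas phase. The treatment of low modes is a further choice, and it yields a barrier that comes to 29.6 kcal/mol above the reactant at its lowest located minimum, in free energy (low modes after Grimme, 1 atm) at ωB97M-V/def2-TZVP//B3LYP-D3(BJ)/def2-SVP in the gas phase. The standard state remains. The harmonic treatment then gives a barrier that comes to 30.2 kcal/mol above the reactant at its lowest located minimum, in free energy (harmonic, 1 M) at ωB97M-V/def2-TZVP//B3LYP-D3(BJ)/def2-SVP in the gas phase, and the low-mode treatment gives a barrier that comes to 29.6 kcal/mol above the reactant at its lowest located minimum, in free energy (low modes after Grimme, 1 M) at ωB97M-V/def2-TZVP//B3LYP-D3(BJ)/def2-SVP in the gas phase.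

The next question concerns the level of theory, on unchanged geometries. With the saddle point and the minima on both sides kept as optimised at B3LYP-D3(BJ)/def2-SVP, the barrier in electronic energy above the reactant at its lowest located minimum in the gas phase comes to 28.4 kcal/mol at B3LYP-D3(BJ)/def2-SVP, 30.8 kcal/mol at PBE0-D3(BJ)/def2-SVP, 31.4 kcal/mol at ωB97X-D/6-311+G(d,p), 31.8 kcal/mol at ωB97X-D/def2-TZVP and 30.4 kcal/mol at ωB97M-V/def2-TZVP. Each of these can also be set against the level that supplied the geometries. Going from B3LYP-D3(BJ)/def2-SVP to PBE0-D3(BJ)/def2-SVP//B3LYP-D3(BJ)/def2-SVP, in electronic energy in the gas phase, raises the barrier, counted from the reactant at its lowest located minimum, by 2.4 kcal/mol. In the same comparison, going from B3LYP-D3(BJ)/def2-SVP to ωB97X-D/6-311+G(d,p)//B3LYP-D3(BJ)/def2-SVP, in electronic energy in the gas phase, raises the barrier, counted from the reactant at its lowest located minimum, by 3.0 kcal/mol. Going from B3LYP-D3(BJ)/def2-SVP to ωB97X-D/def2-TZVP//B3LYP-D3(BJ)/def2-SVP, in electronic energy in the gas phase, raises the barrier, counted from the reactant at its lowest located minimum, by 3.4 kcal/mol.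

What of a continuum around the molecule? At B3LYP-D3(BJ)/def2-SVP, in electronic energy, the SMD (solvation model based on density) continuum model of toluene in place of the gas phase lowers the barrier, counted from the reactant at its lowest located minimum, by 1.2 kcal/mol. For the second solvent two models are available. At B3LYP-D3(BJ)/def2-SVP, in electronic energy, a conductor-like polarizable continuum model of acetonitrile in place of the gas phase lowers the barrier, counted from the reactant at its lowest located minimum, by 2.0 kcal/mol. At B3LYP-D3(BJ)/def2-SVP, in electronic energy, the SMD (solvation model based on density) continuum model of acetonitrile in place of the gas phase lowers the barrier, counted from the reactant at its lowest located minimum, by 2.4 kcal/mol.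

It remains to see where the step leads. The path shows a reaction energy of 3.8 kcal/mol between the minima at the two ends of the path, in electronic energy at B3LYP-D3(BJ)/def2-SVP in the gas phase. It also shows a reaction energy of 4.0 kcal/mol between the minima at the two ends of the path, in electronic energy at ωB97M-V/def2-TZVP//B3LYP-D3(BJ)/def2-SVP in the gas phase.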